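Note to self on this pair. As drawn, `C/[N:2]=[C:3](/[CH:1]=[CH:7]\[O:8][SiH:5](C)C)CC#N` and `C/[N:2]=[C:3](/[CH:1]=[CH:7]\[O:8][SiH:5](C)C)C(F)F` share everything but one group. Each has a dimethylsilyl group on O8, with O8 bonded to C7. C7 carries a double bond to C1, C1 is bonded to C3, and C3 carries a double bond to N2, which bears a methyl group. The step, for the cyanomethyl member, is `C/[N:2]=[C:3](CC#N)/[CH:1]=[CH:7]\[O:8][SiH:5](C)C>>C[N:2](/[C:3](CC#N)=[CH:1]\[CH:7]=[O:8])[SiH:5](C)C`, and the difluoromethyl member does the same with its own group on C3. Si5 moves from O8 to N2: N2-Si5 forms and O8-Si5 breaks. C3-C1 rises to a double bond, and so does C7-O8. N2-C3 drops to a single bond, and so does C1-C7.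

The varied group sits on C3. In the cyanomethyl member C3 carries a methylene carbon with a cyano group on it. In the difluoromethyl member it carries a carbon with two fluorines and one hydrogen. C3 is itself an atom whose bonds change order, and it is bonded directly to N2, the atom that receives silicon.

The forecaster reasoned that anything on C3 would tune the electron density of the lone pair on N2. It thought both groups would pull electrons through the bonds from one carbon away. It judged that two fluorines on one carbon would pull slightly harder than one cyano group. It reasoned that the less withdrawing group would leave N2 more nucleophilic and would strengthen the contact between nitrogen and silicon at the transition state. The forecaster expected the cyanomethyl member to have the lower barrier, and it guessed the size of the gap too.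

Barriers are counted from the reactant at its lowest located minimum; unless something else is named they are given in electronic energy, in the gas phase, at ωB97M-V/def2-TZVP//B3LYP-D3(BJ)/def2-SVP. On the ordering of the two members, the blind forecast that the cyanomethyl member would have the lower barrier does not hold: the barrier in electronic energy above the reactant at its lowest located minimum at ωB97M-V/def2-TZVP//B3LYP-D3(BJ)/def2-SVP in the gas phase for the cyanomethyl member, 6.9 kcal/mol, is higher than that for the difluoromethyl member, 4.1 kcal/mol. The blind forecast of 1.2 kcal/mol for the gap by which the cyanomethyl member would lie below the other, both barriers taken in electronic energy above the reactant at its lowest located minimum at ωB97M-V/def2-TZVP//B3LYP-D3(BJ)/def2-SVP in the gas phase, came out 4.0 kcal/mol too large. Going from the difluoromethyl member to the cyanomethyl member, the barrier in electronic energy above the reactant at its lowest located minimum at ωB97M-V/def2-TZVP//B3LYP-D3(BJ)/def2-SVP in the gas phase of the cyanomethyl member lies 2.8 kcal/mol above that of the difluoromethyl member.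

Now each transition state, one bond at a time. How far has N2-Si5 come, right beside the varied group, and how far O8-Si5? The charges are IAO charges and the bond orders are of Wiberg's kind, in the IAO basis, at B3LYP-D3(BJ)/def2-SVP. Setting the two members side by side, the two members are about the same in the N2-Si5 distance, the O8-Si5 distance, the charge on N2, the charge on O8 and the charge on Si5, all at the transition state. Within each member, the two silicon bonds still need comparing. N2-Si5 is further along than O8-Si5 at the transition state of the cyanomethyl member. Turning to the other group, at the transition state of the difluoromethyl member, N2-Si5 is further along than O8-Si5. As for where the saddle point sits between reactant and product, the transition state is central in both members.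

Then the end of the step, the products `C[N:2](/[C:3](=[CH:1]\[CH:7]=[O:8])CC#N)[SiH:5](C)C` and `C[N:2](/[C:3](=[CH:1]\[CH:7]=[O:8])C(F)F)[SiH:5](C)C`, with silicon on N2 in both. For these two, the reaction energy in electronic energy between the separate, relaxed molecules of the two sides at ωB97M-V/def2-TZVP//B3LYP-D3(BJ)/def2-SVP in the gas phase for the cyanomethyl member, 3.9 kcal/mol, is higher than that for the difluoromethyl member, 0.9 kcal/mol.

For the geometry's own level, the barrier in electronic energy above the reactant at its lowest located minimum at B3LYP-D3(BJ)/def2-SVP in the gas phase for the difluoromethyl member, 3.8 kcal/mol, is lower than that for the cyanomethyl member, 5.9 kcal/mol.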